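A: Take `COC(=O)c1ccc(Oc2ccc([C@H]3S[C@@H](C)C(=O)[NH:1][c:4]4c3c(C)[n:6][n:8]4-[c:2]3[cH:5]ccc[c:7]3C)cc2)cc1`. Its pyrazole shares the edge at C4 with a seven-membered ring that holds a sulfur atom and an amide, and its N8 carries a benzene ring through the single bond N8-C2.

B: Mine is `c1ccc(COc2ccc(-c3c[n:10][c:11]4n(n[cH:14][c:15]4-[c:16]4[n:12]([CH3:13])nn[n:17]4)c3C3CCCCC3)cc2)cc1`. A tetrazole hangs by the single bond C16-C15 from the five-membered ring of a fused pair, and C11 stands at the fusion, bonded to C15 and to N10 of the six-membered ring.

A: The step, each time, is the passage of two joined aromatic rings through one plane.

B: Which groups flank the bond in your molecule?

A: Next to the axis of molecule A, C7 bears a methyl group, C5 bears a hydrogen, C4 belongs to a fused ring and N6 is bare.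

B: Around C16-C15 of molecule B, N12 bears a methyl group, N17 is bare, C11 belongs to a fused ring and C14 bears a hydrogen. The same set of neighbours surrounds each bond, then. The bonds themselves differ: yours joins a five-membered ring to a six-membered one through nitrogen and carbon, and mine joins two five-membered rings through two carbons. Your methyl group sits on carbon, mine on nitrogen.

A: Further out, a methyl ester on a diaryl ether hangs from my seven-membered ring, and your six-membered ring carries a cyclohexyl group and a benzene ring with a benzyloxy group.

B: More than the nearest groups differs between them. Now bring the rings into one plane. Which atoms meet?

A: In the flat form of molecule A C4 lines up with C5, and N6 with C7. My methyl group then faces a bare nitrogen, and on the other side the amide nitrogen on C4 points its H1 toward H5 on C5.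

B: In the flat form of molecule B N12 lines up with C14, and N17 with C11. My methyl group, which holds H13, faces H14 on C14, and the bare N17 faces the fusion, where N10 sits on C11.

A: Now the terms of the calculation. Gas phase and electronic energy hold throughout, and the start of the turn is the zero. The neural network potential OrbMol v2 stands in for ωB97M-V/def2-TZVPD throughout; each barrier comes from one starting conformer only. One saddle point was located for each; other ways were not computed.

B: What does your molecule give?

A: The profile gives a 7.7 kcal/mol barrier for molecule A. The two minima of molecule A lie 0.2 kcal/mol apart, too little to call one the lower. The angle between the two ring planes of molecule A reads 3° at the saddle point, against about 60° at the start and about 60° at the end. Look along the edge of C4 and C5. The nearest approach on that side of molecule A is H1···H5 at 2.06 Å.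

B: Mine gives a saddle point 1.0 kcal/mol above the start for molecule B. Start and end of molecule B differ by 0.0 kcal/mol and count as level. The angle between the two ring planes of molecule B reads 0° at the saddle point, against about 45° at the start and about 40° at the end. The torsion angle N12-C16-C15-C11 of molecule B measures 180° at the saddle point. H13···H14 of molecule B at 2.34 Å is the closest contact on its side at the saddle point. Across the ring, take N17 and its partner. The nearest approach on that side of molecule B is N17···N10 at 3.11 Å. C16-C15 of molecule B keeps the value 1.45 Å from start to end. The angle N17-C16-C15 of molecule B moves from 127° through 126° at the saddle point to 127°.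

A: Set the two profiles side by side. Molecule B passes over a barrier 6.7 kcal/mol lower than that of molecule A.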